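`[H]/N=[C:9]1\O[CH:2]1[C:8](C)=[CH2:1].[H][H]`

Two bonds have to be made, C9-Ha and C1-Hb, and two have to be broken, Ha-Hb and C2-C9. The reactants are `[H]/N=[C:9]1\O[CH:2]1[C:8](C)=[CH2:1]` and `[H][H]`; the product is `[H]/N=[CH:9]\O[CH:2]=[C:8](C)[CH3:1]`. In the drawn reactant, C9 and C2 share a three-membered ring with the oxygen atom; C9 carries the imine nitrogen, and C2 carries C8, which bears a methyl group and is doubly bonded to the methylene end C1. When C2-C9 breaks, this small ring opens while the oxygen atom stays attached to both carbons. C1-C8 drops to a single bond and C8-C2 rises to a double bond, so the alkene moves by one position along the chain. Ha ends on C9 and Hb on C1. At the saddle point the reacting atoms Ha, Hb, C1, C8, C2 and C9 form a ring of six atoms. The saddle point and the minima on both sides were optimised at B3LYP-D3(BJ)/def2-SVP in the gas phase, and the other levels are single points on those structures.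

How high is the barrier of this step, and by how much does the number differ from level to level? As a convention, what follows is electronic energy at B3LYP-D3(BJ)/def2-SVP in the gas phase wherever nothing else is named, with each barrier counted from the separated molecules. The geometry's own level yields a barrier in electronic energy above the separated molecules at B3LYP-D3(BJ)/def2-SVP in the gas phase that comes to 40.7 kcal/mol. The single point with the same basis set has a barrier in electronic energy above the separated molecules at B3LYP/def2-SVP//B3LYP-D3(BJ)/def2-SVP in the gas phase that comes to 43.8 kcal/mol. The remaining single point delivers a barrier in electronic energy above the separated molecules at M06-2X/def2-TZVP//B3LYP-D3(BJ)/def2-SVP in the gas phase that comes to 48.2 kcal/mol.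

Now the shifts against the geometry's own level, in the same order. For this saddle point, in electronic energy in the gas phase, the change from B3LYP-D3(BJ)/def2-SVP to B3LYP/def2-SVP//B3LYP-D3(BJ)/def2-SVP raises the barrier, counted from the separated molecules, by 3.0 kcal/mol. Likewise, in electronic energy in the gas phase, the change from B3LYP-D3(BJ)/def2-SVP to M06-2X/def2-TZVP//B3LYP-D3(BJ)/def2-SVP raises the barrier, counted from the separated molecules, by 7.5 kcal/mol.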